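`Fc1c(F)c(F)c([N:3]=[N+:8]=[N-:2])c(F)c1F.C[C:4]#[C:7]Br`

The case is best opened at the atoms that react. On the azide, N3 is the nitrogen bonded to a benzene ring, and that ring carries five fluorine atoms, one on each of its remaining carbons. N8 is the central nitrogen of the chain, with a formal positive charge as drawn, and N2 is the terminal nitrogen, with a formal negative charge. The other reactant is a short alkyne: C4 bears a methyl group, C7 bears a bromine atom, and the two are joined by a triple bond. The alkyne therefore has a different group at each end.

The reaction as drawn is `Fc1c(F)c(F)c([N:3]=[N+:8]=[N-:2])c(F)c1F.C[C:4]#[C:7]Br>>C[c:4]1[n:3](-c2c(F)c(F)c(F)c(F)c2F)[n:8][n:2][c:7]1Br`. The step drawn here, read from left to right, is a 1,3-dipolar cycloaddition of an azide to an alkyne.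

Reading the labels across the arrow, two bonds form, N3-C4 and N2-C7. N3 keeps its fluorinated ring and becomes bonded to the carbon that bears the methyl group, while N2 becomes bonded to the carbon that bears the bromine atom. C4-C7 is drawn as a triple bond on the left and as a ring bond on the right. N8-N2 is drawn as part of the azide chain on the left and as a ring bond on the right. The product as drawn holds a five-membered ring of three nitrogen atoms and two carbon atoms, with the fluorinated ring on one nitrogen and the methyl group and the bromine atom on the two carbons. The drawing settles which atoms end up bonded; it leaves the energies and the position of the transition state to the calculation.

The level is B3LYP-D3(BJ)/def2-SVP in the gas phase and the energies are given in electronic energy, unless something else is named; a barrier is counted from the complex of the two partners. Charges are IAO charges and bond orders are Wiberg bond orders in the IAO basis.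

The two pairs of atoms to watch along the path are N3 with C4 and N2 with C7: at 1% of the stretch of the path in which the bonds change the electronic energy at B3LYP-D3(BJ)/def2-SVP in the gas phase is 16.1 kcal/mol above the complex of the two partners, with N3-C4 at 2.51 Å (bond order 0.06), N2-C7 at 2.51 Å (0.07).

Where does the transition state lie? The transition state lies at 27% of the stretch of the path in which the bonds change. How far have N3-C4 and N2-C7 changed at that saddle point? The two forming bonds have made 21% of their change in bond order at the transition state, on average: by that measure (under 40% early, over 60% late) it is early; where it lies on the way, in per cent of the stretch, is another measure. How high is the transition state? The calculation gives a barrier in electronic energy above the complex of the two partners at B3LYP-D3(BJ)/def2-SVP in the gas phase that comes to 22.2 kcal/mol. Beside that figure stands a barrier in electronic energy above the complex of the two partners at ωB97M-V/def2-TZVP//B3LYP-D3(BJ)/def2-SVP in the gas phase that comes to 25.7 kcal/mol. The path has a single stage.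

Then N3 with C4 and N2 with C7 come into view again: at 77% of the stretch of the path in which the bonds change the electronic energy at B3LYP-D3(BJ)/def2-SVP in the gas phase is 17.0 kcal/mol below the complex of the two partners, with N3-C4 at 1.78 Å (bond order 0.83), N2-C7 at 1.49 Å (1.07). The point at 77% of that stretch is not the path's end: its energy stands 47.0 kcal/mol above the minimum at the product end of the path. The step has a reaction energy of -64.0 kcal/mol in electronic energy between the minima at the two ends of the path at B3LYP-D3(BJ)/def2-SVP in the gas phase.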